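Look at the board with me, and read the step from left to right: `COC[NH2+:1][BH3-:5].C[C:2](CF)=[O:9]>>COC[NH:1][BH2:5].C[C@@H:2](CF)[OH:9]`. The forecaster thought of the left-hand molecule as a reductant with two working ends. As drawn, from left to right, this step is a transfer of two hydrogens from an amine borane to a carbonyl group. To fix the names, partner A is `[BH3-:5][NH2+:1]COC`, which bears N1, B5, H1 and H5, and partner B is `C[C:2](=[O:9])CF`, which bears C2 and O9.

What can you read off the drawing alone? N1 carries a formal positive charge and holds H1. B5 is bonded to N1, carries a formal negative charge and holds H5. C2 and O9 make up the carbonyl group, and C2 also bears a methyl group and a fluoromethyl group. The methoxymethyl group sits on N1. Two bonds form, H1-O9 and H5-C2, and two break, H1-N1 and B5-H5.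

So what does somebody with only this drawing make of it? The forecaster reasoned that the formal negative charge on B5 would give H5 hydridic character. It reasoned that H5 would go to C2 while H1 would go to O9 in one step. The forecaster judged that the fluoromethyl group would make C2 more electrophilic. That should lower the barrier for the arriving hydride. The forecaster reasoned that the methoxymethyl group would make H1 more acidic and would also make H5 slightly less hydridic. These two effects should partly cancel. The barrier should therefore stand somewhat below what an unactivated carbonyl group would need.

And the transition state? The forecaster pictured B5-H5 stretched and still unbroken. H5-C2 should be roughly as long, with H5 close to midway between B5 and C2. The forecaster thought the hydride transfer would be the more advanced event, and it expected the proton transfer to lag slightly. That balance should put the transition state in a central position on the path.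

Now turn to the calculation, and take the lengths one bond at a time. Begin at boron, where the optimised structures hold B5-H5 at 1.23 Å at the reactant end of the path and B5-H5 at 1.35 Å at the transition state. The forecast of 1.40 Å for B5-H5 proved 0.05 Å too long, which counts as a hit. Where does H5 arrive? At carbon you meet H5-C2 at 1.11 Å at the product end of the path and H5-C2 at 1.42 Å at the transition state. The forecast of 1.42 Å for H5-C2 proved exactly right, which counts as a hit. And the other hydrogen, H1? On nitrogen the calculation has H1-N1 at 1.03 Å at the reactant end of the path and H1-N1 at 1.15 Å at the transition state. On oxygen the pair is H1-O9 at 1.36 Å and H1-O9 at 0.97 Å at the product end of the path.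

Lengths place the atoms; now ask how much bonding they carry. Keep one convention in mind: the charges are IAO charges and the bond orders are of Wiberg's kind, in the IAO basis, at B3LYP-D3(BJ)/def2-SVP. Around H5 you find B5-H5 with a bond order of 0.54 at the transition state and H5-C2 with a bond order of 0.38. Around H1 stand H1-N1 with a bond order of 0.59 and H1-O9 with a bond order of 0.29. In the heavy-atom frame you read C2-O9 with a bond order of 1.36 and B5-N1 with a bond order of 0.91.

How far has each bond come from where it began? B5-H5 has covered 44% of the way to its product bond order, and H5-C2 has covered 41% of the way to its product bond order. H1-N1 has covered 28% of the way to its product bond order, and H1-O9 has covered 29% of the way to its product bond order. On average the four forming and breaking bonds stand at 36% of their change in bond order. The blind forecast that the transition state would be central does not hold: the transition state is early. Bond against bond, at the transition state, H1-N1 is less advanced than B5-H5, and H1-O9 and H1-N1 are about equally far along at the transition state. Along the path the bonds change in one stage, and along the path H1-O9 and H1-N1 change together.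

Where does the charge go in all this? Partner A has given up 0.25 e of charge at the transition state, and partner B has taken up 0.25 e of charge at the transition state. Trace it atom by atom and you meet -0.36 e on B5 at the reactant end of the path and -0.19 e on B5 at the transition state. Next you come to -0.05 e on H5 at the reactant end of the path and 0.03 e on H5 at the transition state. Across the carbonyl group the pair is -0.42 e on O9 at the reactant end of the path and -0.55 e on O9 at the transition state.

Now for what all this costs. What follows is enthalpy at ωB97M-V/def2-TZVP on geometries from B3LYP-D3(BJ)/def2-SVP in the gas phase, with each barrier counted from the complex of the two partners, wherever nothing else is named. One item on the bill is 20.2 kcal/mol of electronic energy to distort partner A into its transition-state shape at B3LYP-D3(BJ)/def2-SVP in the gas phase. The second item is 14.8 kcal/mol of electronic energy to distort partner B into its transition-state shape at B3LYP-D3(BJ)/def2-SVP in the gas phase. Against them stands an electronic interaction energy of -34.3 kcal/mol between the two distorted partners at the transition state at B3LYP-D3(BJ)/def2-SVP in the gas phase.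

Where does the step end up? The calculation arrives at a reaction energy of -15.6 kcal/mol between the minima at the two ends of the path, in enthalpy at ωB97M-V/def2-TZVP//B3LYP-D3(BJ)/def2-SVP in the gas phase. And how high is the climb between those minima? Level after level on the same structures (the saddle point and the minima on both sides, from B3LYP-D3(BJ)/def2-SVP), the barrier in enthalpy above the complex of the two partners in the gas phase reads 8.8 kcal/mol at B3LYP-D3(BJ)/def2-SVP, 13.3 kcal/mol at B3LYP/6-31G(d), 9.5 kcal/mol at B3LYP-D3(BJ)/def2-TZVP, 10.9 kcal/mol at ωB97X-D/6-311+G(d,p) and 11.5 kcal/mol at ωB97M-V/def2-TZVP. The blind forecast of 26.0 kcal/mol for the barrier in enthalpy above the complex of the two partners at ωB97M-V/def2-TZVP//B3LYP-D3(BJ)/def2-SVP in the gas phase proved 14.5 kcal/mol too high.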